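Look at the ring of six atoms in which the bonds change, here in the exo transition state of this step: `FC(F)(F)[C:1]([CH:6]=[CH2:3])=[CH2:9].c1cncc(C[CH:7]=[O:2])c1>>FC(F)(F)[C:1]1=[CH:6][CH2:3][O:2][C@H:7](Cc2cccnc2)[CH2:9]1`. As drawn, from left to right, this step is a hetero-Diels-Alder reaction of a diene with a heterodienophile.

Walk round that ring with me. C9, C1, C6 and C3 are the four carbons of the diene, and C1 carries the trifluoromethyl group. C7 and O2 are the carbon and oxygen of the aldehyde group, and a methylene link joins C7 to the pyridine ring. What has to happen? Two bonds form, C9-C7 and C3-O2. C1-C6 rises to a double bond, while C9-C1, C6-C3 and C7-O2 each drop to a single bond. The product is a six-membered ring that holds O2.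

How high is the barrier of this step? Is that one number or several? And what moves it, by how much?

Fix your terms before you answer: the level is ωB97M-V/def2-TZVP//B3LYP-D3(BJ)/def2-SVP in the gas phase, the energies are given in electronic energy and a barrier is counted from the separated molecules, unless something else is named. The calculation gives you a 23.7 kcal/mol barrier at ωB97M-V/def2-TZVP//B3LYP-D3(BJ)/def2-SVP in the gas phase, in electronic energy, above the separated molecules.

Now keep the same saddle point and change the kind of energy, one term at a time. Zero-point energy is the vibrational energy that a molecule keeps even at absolute zero. Count it in and you have a 25.8 kcal/mol barrier at ωB97M-V/def2-TZVP//B3LYP-D3(BJ)/def2-SVP in the gas phase, in electronic energy with zero-point energy, above the separated molecules. What about enthalpy? You then read a 25.0 kcal/mol barrier at ωB97M-V/def2-TZVP//B3LYP-D3(BJ)/def2-SVP in the gas phase, in enthalpy, above the separated molecules. And free energy? Here the calculation arrives at a 39.2 kcal/mol barrier at ωB97M-V/def2-TZVP//B3LYP-D3(BJ)/def2-SVP in the gas phase, in free energy (harmonic, 1 atm), above the separated molecules. Treat the low modes after Grimme and you get a 40.5 kcal/mol barrier at ωB97M-V/def2-TZVP//B3LYP-D3(BJ)/def2-SVP in the gas phase, in free energy (low modes after Grimme, 1 atm), above the separated molecules. What does the standard state do? Go to the other one and the two free energies become a 37.3 kcal/mol barrier at ωB97M-V/def2-TZVP//B3LYP-D3(BJ)/def2-SVP in the gas phase, in free energy (harmonic, 1 M), above the separated molecules and a 38.6 kcal/mol barrier at ωB97M-V/def2-TZVP//B3LYP-D3(BJ)/def2-SVP in the gas phase, in free energy (low modes after Grimme, 1 M), above the separated molecules.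

Next, hold the structures and change the method. One set of structures, the saddle point and the minima on both sides as optimised at B3LYP-D3(BJ)/def2-SVP, gives a barrier in electronic energy above the separated molecules in the gas phase of 17.4 kcal/mol at B3LYP-D3(BJ)/def2-SVP, 25.7 kcal/mol at B3LYP/6-31G(d), 22.7 kcal/mol at M06-2X/6-311+G(d,p), 24.4 kcal/mol at ωB97X-D/def2-TZVP and 23.7 kcal/mol at ωB97M-V/def2-TZVP. How far does each method stand from the geometry's own level? In electronic energy in the gas phase, the change from B3LYP-D3(BJ)/def2-SVP to B3LYP/6-31G(d)//B3LYP-D3(BJ)/def2-SVP raises the barrier, counted from the separated molecules, by 8.3 kcal/mol. Next, in electronic energy in the gas phase, the change from B3LYP-D3(BJ)/def2-SVP to M06-2X/6-311+G(d,p)//B3LYP-D3(BJ)/def2-SVP raises the barrier, counted from the separated molecules, by 5.3 kcal/mol. Then, in electronic energy in the gas phase, the change from B3LYP-D3(BJ)/def2-SVP to ωB97X-D/def2-TZVP//B3LYP-D3(BJ)/def2-SVP raises the barrier, counted from the separated molecules, by 7.0 kcal/mol.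

What does a continuum solvent do to the barrier? Take one solvent: at B3LYP-D3(BJ)/def2-SVP, in electronic energy, a conductor-like polarizable continuum model of toluene in place of the gas phase raises the barrier, counted from the separated molecules, by 1.3 kcal/mol, and at B3LYP-D3(BJ)/def2-SVP, in electronic energy, the SMD (solvation model based on density) continuum model of toluene in place of the gas phase raises the barrier, counted from the separated molecules, by 1.2 kcal/mol. Take a second: at B3LYP-D3(BJ)/def2-SVP, in electronic energy, a conductor-like polarizable continuum model of acetonitrile in place of the gas phase raises the barrier, counted from the separated molecules, by 2.5 kcal/mol, and at B3LYP-D3(BJ)/def2-SVP, in electronic energy, the SMD (solvation model based on density) continuum model of acetonitrile in place of the gas phase raises the barrier, counted from the separated molecules, by 2.0 kcal/mol.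

Where does the step lead? The step has a reaction energy of -24.4 kcal/mol at B3LYP-D3(BJ)/def2-SVP in the gas phase, in electronic energy, between the minima at the two ends of the path. The calculation also finds a reaction energy of -26.3 kcal/mol at ωB97M-V/def2-TZVP//B3LYP-D3(BJ)/def2-SVP in the gas phase, in electronic energy, between the minima at the two ends of the path.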